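What happens to the atoms in this reaction, and how high is its barrier?

Start with what sits at the reacting atoms in `C[C@@H:1]1[O:6][CH2:7]1>>C[C-:1]=[O+:6][CH3:7]`: C1 carries a methyl group and H1, and its ring neighbour C7 is a methylene end. What changes in this step is this: a carbon-hydrogen bond forms, a carbon-carbon bond breaks, a carbon-hydrogen bond breaks and a carbon-oxygen single bond becomes a double bond; the class of this step holds steps that start from one molecule, taken from two public data sets and computed anew, that share one pattern of such changes with it. The sorting looks at the changing bonds and at which of them share an atom, at nothing beyond in the molecule; the members hold up to 10 non-hydrogen atoms.

The reactant is methyloxirane, a three-membered ring of C1, O6 and C7. C1 is its one stereocentre, drawn with a defined configuration, and O6 bears nothing beyond the two ring carbons. Now take the hydrogen. The C1-H1 bond breaks and the C7-H1 bond forms, so H1 ends up on the other ring carbon. The C1-C7 bond breaks in the same step, and that opens the ring between the two carbons. The C1-O6 bond rises to a double bond. What is new in the product is an open chain: C7 is a methyl group on O6, O6 bears a formal positive charge, and C1 bears a formal negative charge and has no hydrogen.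

The two barriers are taken from the minimum at the reactant end of the path; one level serves throughout, B3LYP-D3(BJ)/def2-SVP in the gas phase, for geometries and harmonic frequencies too; in this class one molecule passes through the saddle point. The zero-point energy is the vibrational energy left at absolute zero; the saddle point's share less the starting point's is added to the electronic barrier. This step has an electronic barrier of 78.5 kcal/mol; with zero-point energy it stands at 74.5 kcal/mol: a correction of -4.0 kcal/mol. 199 of this class's steps give a median correction of -4.3 kcal/mol; their middle four fifths span -5.3 kcal/mol to -3.2 kcal/mol; the step told here lies inside that range. To estimate a further step of this class, take 4.3 kcal/mol off its electronic barrier and expect to be within 1.1 kcal/mol, as for at least four in five counted steps. Tried on this step: 78.5 kcal/mol with 4.3 kcal/mol taken off comes to 74.2 kcal/mol; the calculation gives 74.5 kcal/mol: 0.3 kcal/mol off, inside the margin.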